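Notes to self on one azide step, structures in front of me: `N#CC[N:4]=[N+:1]=[N-:3].CC[C:9]#[C:7]C(=O)OC>>CC[c:9]1[n:3][n:1][n:4](CC#N)[c:7]1C(=O)OC`.

As drawn, from left to right, this step is a 1,3-dipolar cycloaddition of an azide to an alkyne.

The azide is a chain of three nitrogens. N4 carries a methylene that is bonded to the cyano group, N1 in the middle has the formal plus charge, and N3 at the end has the formal minus charge. The alkyne has two different ends: C9 carries an ethyl group, and C7 carries the carbonyl carbon of a methyl ester. Two bonds form, N4-C7 and N3-C9, each from an end nitrogen of the azide to an alkyne carbon. The three nitrogens and the two alkyne carbons make up a five-membered ring in the product. C7-C9, a triple bond as drawn in the alkyne, is a ring bond there, and so is N1-N3, drawn double in the azide. The drawing fixes one orientation: the cyanomethyl group on N4 and the ester group on C7 stand on neighbouring ring atoms, and N3, bonded to the ethyl-bearing C9, carries no group.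

A solvent model enters by single points alone, on the geometries optimised in the gas phase; the level is B3LYP-D3(BJ)/def2-SVP throughout, and the kind of energy is electronic; barriers are heights above the separated molecules.

For this step the calculation gives a barrier of 14.8 kcal/mol in a conductor-like polarizable continuum model of acetonitrile and of 14.0 kcal/mol in the SMD (solvation model based on density) continuum model of acetonitrile: the change of model shifts the barrier by -0.8 kcal/mol.

Among the steps counted for the class, 465 in all, the same change of model shifts the barrier by -1.1 kcal/mol in the median, and by -1.3 kcal/mol to -0.8 kcal/mol in eight of ten; this step is one of the counted; it lies at the upper edge of that span.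

If a further step of this class is in question, the class's rule gives that step's barrier in the SMD model of acetonitrile as the one in the conductor-like model of acetonitrile less 1.1 kcal/mol; the margin on that is 0.3 kcal/mol (so far does the span reach from its median); that margin is on the change of model alone.

This step's barrier by the rule is 14.8 kcal/mol less 1.1 kcal/mol, which is 13.7 kcal/mol, beside 14.0 kcal/mol computed in the SMD model of acetonitrile, and that leaves 0.3 kcal/mol, inside the margin; with nothing taken off the gap would be 0.8 kcal/mol.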